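`FC(F)(F)[C:4]([CH2:9][C@@H:3](c1ccccc1)[CH:6]=[CH2:1])=[CH2:2]`

Notes to self on this one step. C4 carries the trifluoromethyl group and is double-bonded to the methylene end C2; its other neighbour is the methylene carbon C9. C9 is joined to C3, which carries the phenyl group and one hydrogen. C3 is joined to C6, the inner carbon of a vinyl group whose end is C1. Written out with labels: `FC(F)(F)[C:4]([CH2:9][C@@H:3](c1ccccc1)[CH:6]=[CH2:1])=[CH2:2]>>FC(F)(F)[C:4](=[CH2:9])[CH2:2][CH2:1]/[CH:6]=[CH:3]\c1ccccc1`. As drawn, from left to right, this step is a Cope rearrangement.

Reading across the arrow: C1-C2 forms and C3-C9 breaks. C6-C3 rises to a double bond, and so does C9-C4. C1-C6 drops to a single bond, and so does C4-C2. The phenyl group stays on C3, now part of the new alkene, and the trifluoromethyl group stays on C4, whose methylene end is now C9. At the saddle point the calculation has the reacting atoms in a ring of six atoms, a chair.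

The saddle point and the minima on both sides were optimised at B3LYP-D3(BJ)/def2-SVP in the gas phase. Every other level here is a single point on those geometries. Two open questions: how high is the barrier at each level, and what reaction energy does each level assign to the step?

Energies are given in electronic energy at B3LYP-D3(BJ)/def2-SVP in the gas phase, unless something else is named, and a barrier is counted from the reactant at its lowest located minimum. Start with the geometry's own level. The saddle point comes with a barrier of 31.7 kcal/mol in electronic energy above the reactant at its lowest located minimum at B3LYP-D3(BJ)/def2-SVP in the gas phase. The two sides are separated by a reaction energy of -2.4 kcal/mol in electronic energy between the separate, relaxed molecules of the two sides at B3LYP-D3(BJ)/def2-SVP in the gas phase.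

Next basis set to check: B3LYP-D3(BJ)/6-31G(d). On those geometries it comes out with a barrier of 30.9 kcal/mol in electronic energy above the reactant at its lowest located minimum at B3LYP-D3(BJ)/6-31G(d)//B3LYP-D3(BJ)/def2-SVP in the gas phase. Between the two sides the calculation has a reaction energy of -2.7 kcal/mol in electronic energy between the separate, relaxed molecules of the two sides at B3LYP-D3(BJ)/6-31G(d)//B3LYP-D3(BJ)/def2-SVP in the gas phase. Set against B3LYP-D3(BJ)/def2-SVP, B3LYP-D3(BJ)/6-31G(d)//B3LYP-D3(BJ)/def2-SVP moves the barrier, counted from the reactant at its lowest located minimum, by 0.9 kcal/mol, which counts as about the same, both in electronic energy in the gas phase.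

Then B3LYP-D3(BJ)/def2-TZVP, on the same geometries. Here the computed climb is a barrier of 31.9 kcal/mol in electronic energy above the reactant at its lowest located minimum at B3LYP-D3(BJ)/def2-TZVP//B3LYP-D3(BJ)/def2-SVP in the gas phase. For the two sides, the entry to note is a reaction energy of -2.0 kcal/mol in electronic energy between the separate, relaxed molecules of the two sides at B3LYP-D3(BJ)/def2-TZVP//B3LYP-D3(BJ)/def2-SVP in the gas phase. Set against B3LYP-D3(BJ)/def2-SVP, B3LYP-D3(BJ)/def2-TZVP//B3LYP-D3(BJ)/def2-SVP moves the barrier, counted from the reactant at its lowest located minimum, by 0.2 kcal/mol, which counts as about the same, both in electronic energy in the gas phase.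

What does PBE0-D3(BJ)/def2-SVP make of this saddle point? On the same geometries it gives a barrier of 33.7 kcal/mol in electronic energy above the reactant at its lowest located minimum at PBE0-D3(BJ)/def2-SVP//B3LYP-D3(BJ)/def2-SVP in the gas phase. Across the step it has a reaction energy of -2.2 kcal/mol in electronic energy between the separate, relaxed molecules of the two sides at PBE0-D3(BJ)/def2-SVP//B3LYP-D3(BJ)/def2-SVP in the gas phase. Set against B3LYP-D3(BJ)/def2-SVP, PBE0-D3(BJ)/def2-SVP//B3LYP-D3(BJ)/def2-SVP raises the barrier, counted from the reactant at its lowest located minimum, by 2.0 kcal/mol, both in electronic energy in the gas phase.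

And with PBE0-D3(BJ)/def2-TZVP? The climb comes out as a barrier of 33.3 kcal/mol in electronic energy above the reactant at its lowest located minimum at PBE0-D3(BJ)/def2-TZVP//B3LYP-D3(BJ)/def2-SVP in the gas phase. The two sides stand apart by a reaction energy of -1.8 kcal/mol in electronic energy between the separate, relaxed molecules of the two sides at PBE0-D3(BJ)/def2-TZVP//B3LYP-D3(BJ)/def2-SVP in the gas phase. Set against B3LYP-D3(BJ)/def2-SVP, PBE0-D3(BJ)/def2-TZVP//B3LYP-D3(BJ)/def2-SVP raises the barrier, counted from the reactant at its lowest located minimum, by 1.6 kcal/mol, both in electronic energy in the gas phase.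

Final level on the list: M06-2X/6-311+G(d,p). What barrier and what reaction energy does it assign? The saddle point now carries a barrier of 35.8 kcal/mol in electronic energy above the reactant at its lowest located minimum at M06-2X/6-311+G(d,p)//B3LYP-D3(BJ)/def2-SVP in the gas phase. Between the two sides the calculation has a reaction energy of -1.7 kcal/mol in electronic energy between the separate, relaxed molecules of the two sides at M06-2X/6-311+G(d,p)//B3LYP-D3(BJ)/def2-SVP in the gas phase. Set against B3LYP-D3(BJ)/def2-SVP, M06-2X/6-311+G(d,p)//B3LYP-D3(BJ)/def2-SVP raises the barrier, counted from the reactant at its lowest located minimum, by 4.0 kcal/mol, both in electronic energy in the gas phase.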